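What barrier does the calculation give for the reaction `O=[N+]([O-])[c:7]1nc[cH:8][n:6][n:5]1.COc1cccc([C:4]#[CH:3])c1>>COc1cccc(-[c:4]2[c:7]([N+](=O)[O-])nc[cH:8][cH:3]2)c1.[N:6]#[N:5]`, and how far does that number differ from level to level on one set of geometries?

Two bonds have to be made, C7-C4 and C8-C3, and two have to be broken, C7-N5 and N6-C8. In the six-membered ring of `O=[N+]([O-])[c:7]1nc[cH:8][n:6][n:5]1`, C7 carries the nitro group and is bonded to N5, C8 carries hydrogen and is bonded to N6, and N5 and N6 are bonded to each other. The alkyne `[CH:3]#[C:4]c1cccc(OC)c1` brings C4, which carries the methoxy-substituted benzene ring, and C3, which carries hydrogen. The new ring of `COc1cccc(-[c:4]2[cH:3][cH:8]cn[c:7]2[N+](=O)[O-])c1` has six atoms: C3, C4, C7, C8 and the two ring atoms that lie between C7 and C8 on the side away from the nitrogen pair. N5 and N6 leave as `N#N`.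

As drawn, from left to right, this step is a Diels-Alder reaction of a triazine or pyridazine with an alkyne in which dinitrogen leaves in the same kinetic step. From the saddle point the path followed at this level leads down to the aromatic ring and dinitrogen and passes the bicyclic adduct's geometry without stopping at a minimum.

The saddle point and the minima on both sides were optimised at B3LYP-D3(BJ)/def2-SVP, and each of the other levels below is a single point on those geometries. How high is the barrier at the geometry's own level? How far from that number does each single point lie, and what becomes of the reaction energy? Here the level is B3LYP-D3(BJ)/def2-SVP in the gas phase, energies are told in electronic energy and a barrier is measured from the separated molecules, save where something else is named.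

For the geometry's own level, the calculation gives a barrier of 11.2 kcal/mol at B3LYP-D3(BJ)/def2-SVP in the gas phase, in electronic energy, above the separated molecules. Beside that barrier stands a -104.2 kcal/mol reaction energy at B3LYP-D3(BJ)/def2-SVP in the gas phase, in electronic energy, between the separate, relaxed molecules of the two sides.

Two single points keep the functional and change the basis set. The first of them yields a barrier of 9.7 kcal/mol at B3LYP-D3(BJ)/6-31G(d)//B3LYP-D3(BJ)/def2-SVP in the gas phase, in electronic energy, above the separated molecules. Its companion for the whole reaction is a -104.2 kcal/mol reaction energy at B3LYP-D3(BJ)/6-31G(d)//B3LYP-D3(BJ)/def2-SVP in the gas phase, in electronic energy, between the separate, relaxed molecules of the two sides. As a shift, set against B3LYP-D3(BJ)/def2-SVP, B3LYP-D3(BJ)/6-31G(d)//B3LYP-D3(BJ)/def2-SVP lowers the barrier, counted from the separated molecules, by 1.5 kcal/mol; both barriers are in electronic energy in the gas phase.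

The second single point comes to a barrier of 15.9 kcal/mol at B3LYP-D3(BJ)/def2-TZVP//B3LYP-D3(BJ)/def2-SVP in the gas phase, in electronic energy, above the separated molecules. For the whole reaction it has a -102.8 kcal/mol reaction energy at B3LYP-D3(BJ)/def2-TZVP//B3LYP-D3(BJ)/def2-SVP in the gas phase, in electronic energy, between the separate, relaxed molecules of the two sides. Here, set against B3LYP-D3(BJ)/def2-SVP, B3LYP-D3(BJ)/def2-TZVP//B3LYP-D3(BJ)/def2-SVP raises the barrier, counted from the separated molecules, by 4.7 kcal/mol; both barriers are in electronic energy in the gas phase.

Two further single points remain. The first of these yields a barrier of 19.4 kcal/mol at M06-2X/def2-TZVP//B3LYP-D3(BJ)/def2-SVP in the gas phase, in electronic energy, above the separated molecules. The two sides of the reaction are separated by a -104.7 kcal/mol reaction energy at M06-2X/def2-TZVP//B3LYP-D3(BJ)/def2-SVP in the gas phase, in electronic energy, between the separate, relaxed molecules of the two sides. In terms of the shift, set against B3LYP-D3(BJ)/def2-SVP, M06-2X/def2-TZVP//B3LYP-D3(BJ)/def2-SVP raises the barrier, counted from the separated molecules, by 8.2 kcal/mol; both barriers are in electronic energy in the gas phase.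

The last single point brings a barrier of 9.1 kcal/mol at PBE0-D3(BJ)/def2-SVP//B3LYP-D3(BJ)/def2-SVP in the gas phase, in electronic energy, above the separated molecules. With it comes a -105.5 kcal/mol reaction energy at PBE0-D3(BJ)/def2-SVP//B3LYP-D3(BJ)/def2-SVP in the gas phase, in electronic energy, between the separate, relaxed molecules of the two sides. For this level too the shift can be stated: set against B3LYP-D3(BJ)/def2-SVP, PBE0-D3(BJ)/def2-SVP//B3LYP-D3(BJ)/def2-SVP lowers the barrier, counted from the separated molecules, by 2.1 kcal/mol; both barriers are in electronic energy in the gas phase.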